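This case joins two small molecules, and the structures as drawn show which groups stand at each reacting atom. In the ketene `O=[C:6]=[CH:8]Cl`, the terminal carbon C8 carries a chlorine atom and a hydrogen and is doubly bonded to C6. C6 carries the ketene oxygen as well, so it stands between two double bonds. In the aldehyde `CC(C)(C)[CH:7]=[O:1]`, C7 carries a hydrogen and a tert-butyl group and is doubly bonded to O1.

The product `CC(C)(C)[C@@H:7]1[O:1][C:6](=O)[C@H:8]1Cl` is drawn with a four-membered ring. In the drawn product, O1 is linked to C6 and C7, and C8 is linked to C6 and C7. The chlorine remains on C8, the tert-butyl group remains on C7, and the ketene oxygen remains on C6 as a carbonyl group. Two bonds form, C8-C7 and C6-O1. C8-C6 drops to a single bond, and C7-O1 drops to a single bond.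

What should one expect from these structures alone? The forecaster reasoned that C6 should be the electrophilic end of the ketene and that O1 should be the nucleophilic end of the aldehyde. It expected O1 to attack C6 first and the new bond between C7 and C8 to form later. The forecaster pictured C6-O1 past its midpoint at the transition state and C8-C7 still short of it. The forecaster judged that the transition state would be central overall. It expected the path to run in two stages through a single barrier. The forecaster reasoned that no solvent would stabilise the charge separation and that the barrier should reflect this.

The account now passes to the calculation, in which the level is B3LYP-D3(BJ)/def2-SVP in the gas phase and the energies are given in electronic energy, unless something else is named; a barrier is counted from the complex of the two partners. For the progress of each bond, the bond orders are of Wiberg's kind, in the IAO basis. The path is followed through the stretch in which the bonds change, from the reactant end toward the product end. The two distances to watch are C8-C7 and C6-O1. 3% into the stretch of the path in which the bonds change, the electronic energy at B3LYP-D3(BJ)/def2-SVP in the gas phase stands at 12.0 kcal/mol above the complex of the two partners; C8-C7 is 2.69 Å long (bond order 0.04), C6-O1 is 2.16 Å long (0.13).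

Where does the transition state lie on this stretch? The transition state comes at 28% of the stretch of the path in which the bonds change. The blind forecast that the transition state would be central does not hold: judged by how far the bond changes have come, the transition state is early. The calculation assigns the saddle point a 19.5 kcal/mol barrier in electronic energy above the complex of the two partners at B3LYP-D3(BJ)/def2-SVP in the gas phase. Beside that figure stands a 21.7 kcal/mol barrier in electronic energy above the complex of the two partners at ωB97M-V/def2-TZVP//B3LYP-D3(BJ)/def2-SVP in the gas phase. As to the height, the blind forecast of 24.0 kcal/mol for the barrier in electronic energy above the complex of the two partners at B3LYP-D3(BJ)/def2-SVP in the gas phase lies 4.5 kcal/mol over the calculated value.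

The next place to look is beyond the saddle point, at the same two distances on the product side. 74% into the stretch of the path in which the bonds change, the electronic energy at B3LYP-D3(BJ)/def2-SVP in the gas phase stands at 0.9 kcal/mol below the complex of the two partners; C8-C7 is 1.78 Å long (bond order 0.85), C6-O1 is 1.39 Å long (0.95).

What remains is the timing of the two new bonds and the shape of the path. C6-O1 reaches half of its change at 29% of the stretch of the path in which the bonds change, and C8-C7 reaches half of its change at 41% of that stretch. The blind forecast that C6-O1 would change before C8-C7 along the path has the numbers leaning in its favour: they put C6-O1 ahead, though not by enough on every measure for a firm call. The forecast that the path would run in two stages does not hold: the path runs in one stage.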